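`C[C:1]([CH3:4])=[CH:3]/[CH:6]=[N:9]/C1CC1>>C[C:1](=[CH2:4])/[CH:3]=[CH:6]\[NH:9]C1CC1`

`CC(=O)c1ccc(/[N:9]=[CH:6]/[CH:3]=[C:1](C)[CH3:4])cc1>>CC(=O)c1ccc([NH:9]/[CH:6]=[CH:3]\[C:1](C)=[CH2:4])cc1`

One class holds both reactions shown: taken from left to right as drawn, either one is a [1,5] sigmatropic shift of hydrogen from a methyl group, cis to the imine carbon and facing the lone pair of nitrogen, to the nitrogen of a 1-azadiene, giving a dienamine.

Both the cyclopropyl member and the 4-acetylphenyl member are built on one chain of atoms, C4, C1, C3, C6 and N9, with a second methyl group on C1. On the left-hand side of each stands an imine whose nitrogen is N9; C4 is a methyl carbon, and H4 is one of its hydrogens. On the right-hand side of each stands the dienamine, with the former H4 bound to N9 and C4 a terminal methylene carbon.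

The bond changes are the same in both reactions. H4-N9 forms, a new bond on the right-hand side, and H4-C4 breaks. C4-C1 rises to a double bond, and C3-C6 rises to a double bond. C1-C3 drops to a single bond, and C6-N9 drops to a single bond.

The one group that is changed stands on N9 on both sides, directly on an atom whose bonds change. In the cyclopropyl member it is a cyclopropyl group, and in the 4-acetylphenyl member it is a 4-acetylphenyl group; each is attached through a ring carbon. The cyclopropyl group is a three-membered ring of carbon atoms. The 4-acetylphenyl group is a six-membered benzene ring. Its acetyl group stands on the ring carbon opposite the point of attachment, away from the atoms whose bonds change.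

A difference of 1.0 kcal/mol or less is too close to call; above that, the lower reaction energy is the more negative or less positive one; the four reaction energies are computed at B3LYP-D3(BJ)/def2-SVP for the gas phase; for both members the reaction energy is taken between the reactant and the product, each at its lowest located minimum, right-hand side less left-hand side; the structures of reactants and products were optimised once, at B3LYP-D3(BJ)/def2-SVP, and their harmonic frequencies come from that level too; in the free energies the temperature is 298.15 K and each molecule is an ideal gas at 1 atm.

The cyclopropyl member has a reaction energy of 6.0 kcal/mol in electronic energy, the 4-acetylphenyl member one of 0.7 kcal/mol: a difference of 5.3 kcal/mol, and the 4-acetylphenyl member lies lower.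

In free energy the cyclopropyl member shows a reaction energy of 6.9 kcal/mol, the 4-acetylphenyl member one of 1.8 kcal/mol; the 4-acetylphenyl member's reaction energy is the lower of the two, by 5.1 kcal/mol.

The difference, the 4-acetylphenyl member's reaction energy less the cyclopropyl member's, is what a formal exchange would cost or give: the 4-acetylphenyl member's reaction forwards together with the cyclopropyl member's backwards.

Between electronic energy and free energy the shifts in reaction energy are +0.9 kcal/mol for the cyclopropyl member, +1.1 kcal/mol for the 4-acetylphenyl member; the difference reads -5.3 kcal/mol in electronic energy and -5.1 kcal/mol in free energy and so changes by 0.2 kcal/mol.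

The count for this class covers 146 pairs built from 120 reactions: the median sizes are 1.1 kcal/mol for the shift of a reaction energy and 0.5 kcal/mol for the change of a difference; in eight pairs out of ten the change stays at 0.9 kcal/mol or less; a lower member is named in electronic energy in 95 pairs; in free energy that member stays lower in 80, gives way in none, and the call is too close in 15; this pair is one of the pairs counted for the class.

For one more pair from the class, the difference in free energy can be put equal to the one in electronic energy, a rule that is off by 0.9 kcal/mol or less eight times out of ten; in 80 of the 95 ranked pairs the lower member stays the same; one reaction energy alone shifts by 1.1 kcal/mol in the median, at least double the 0.5 kcal/mol of a difference; whether the harmonic treatment is right in itself, these counts do not say.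

The rule, applied to this pair, misses by 0.2 kcal/mol, within the 0.9 kcal/mol allowed; the ranking is the same both times: the 4-acetylphenyl member lies lower in electronic energy and in free energy.

How often such an estimate holds was counted on some computed cases of the class; for further cases it may hold less often.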